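The bonds to make and break stand in `CCc1cccc[c:3]1-[c:9]1[n:5][o:1][c:6](=O)[o:7]1>>CCc1cccc[c:3]1[N:5]=[C:9]=[O:7].O=[C:6]=[O:1]`: C3-N5 forms, C3-C9 breaks, N5-O1 breaks and C6-O7 breaks. As drawn, from left to right, this step is a loss of carbon dioxide from a dioxazolone to an isocyanate (the Lossen type). The reactant consists of a benzene ring joined through one carbon to a five-membered heterocycle. That heterocycle holds two oxygen atoms, one nitrogen and two carbons in its ring, and it carries a carbonyl oxygen outside the ring. Read round the ring, its atoms are C9, N5, O1, C6 and O7, with the carbonyl oxygen on C6. C3 is the benzene carbon that bears C9, and an ethyl group stands on the neighbouring ring carbon, ortho to C3. C9 carries no hydrogen and lies between N5 and O7. Two molecules stand on the product side. The first is the isocyanate, in which C3 bears N5 and the atoms N5, C9 and O7 form a chain of two double bonds. The second is carbon dioxide, in which C6 holds O1 and the former carbonyl oxygen. C9-O7 rises to a double bond in the isocyanate, and O1-C6 rises to a double bond in carbon dioxide. One set of geometries, optimised at B3LYP-D3(BJ)/def2-SVP, serves both levels; by reaction energy is meant the difference between the separate, relaxed molecules of the two sides; all energies are electronic energies in the gas phase. The reaction energy of this step is -46.2 kcal/mol at B3LYP/def2-SVP, -42.1 kcal/mol at B3LYP-D3(BJ)/def2-SVP; the shift is +4.1 kcal/mol. For this class (256 counted steps), the shift has its median at +3.5 kcal/mol; +3.2 kcal/mol to +4.2 kcal/mol holds eight of ten; this step is among those counted and lies inside that span. On a further step of the class, the class's rule gives that step's reaction energy at B3LYP-D3(BJ)/def2-SVP as the one at B3LYP/def2-SVP plus 3.5 kcal/mol, give or take 0.7 kcal/mol, as far as that span reaches from the median; the margin is on the shift between the two levels alone, not on how accurate either level is. This step by the rule: -46.2 kcal/mol plus 3.5 kcal/mol comes to -42.7 kcal/mol; at B3LYP-D3(BJ)/def2-SVP the calculation gives -42.1 kcal/mol, a gap of 0.6 kcal/mol, inside the margin.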